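`c1ccc([N-:3][N+:6]#[CH:1])cc1.CO[CH:2]=[CH2:8]`

A phenyl group sits on N3 in `c1ccc([N-:3][N+:6]#[CH:1])cc1`; N3 carries the formal negative charge, and its neighbour N6 carries the formal positive charge and a triple bond to C1, which bears one hydrogen. In `CO[CH:2]=[CH2:8]` a methoxy group sits on C2 of the double bond, and C8 at the other end is a methylene group. The product as drawn is `CO[C@H:2]1[N:3](c2ccccc2)[N:6]=[CH:1][CH2:8]1`. As drawn, from left to right, this step is a 1,3-dipolar cycloaddition of a nitrile imine to an alkene.

Set the two sides against each other: C1-C8 and N3-C2 are the new bonds, C1-N6 drops to a double bond, and C8-C2 drops to a single bond. The product holds a ring of five atoms, C2, N3, N6, C1 and C8, with the methoxy group on C2 and the phenyl group on N3. How high does the saddle point between these ends stand above the separated molecules? And what becomes of that figure as one kind of energy gives way to the next?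

Unless something else is named, barriers are counted from the separated molecules and given in electronic energy, in the gas phase, at ωB97M-V/def2-TZVP//B3LYP-D3(BJ)/def2-SVP. On that footing the calculation gives a barrier that comes to 7.9 kcal/mol in electronic energy above the separated molecules at ωB97M-V/def2-TZVP//B3LYP-D3(BJ)/def2-SVP in the gas phase.

Does the zero-point energy of the vibrations move this figure? With it counted, the step has a barrier that comes to 8.6 kcal/mol in electronic energy with zero-point energy above the separated molecules at ωB97M-V/def2-TZVP//B3LYP-D3(BJ)/def2-SVP in the gas phase. Enthalpy comes next, with a barrier that comes to 8.4 kcal/mol in enthalpy above the separated molecules at ωB97M-V/def2-TZVP//B3LYP-D3(BJ)/def2-SVP in the gas phase.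

What does free energy make of the same saddle point? In free energy the step has a barrier that comes to 19.8 kcal/mol in free energy (harmonic, 1 atm) above the separated molecules at ωB97M-V/def2-TZVP//B3LYP-D3(BJ)/def2-SVP in the gas phase. At B3LYP-D3(BJ)/def2-SVP in the gas phase, free energy (harmonic, 1 atm) in place of electronic energy raises the barrier, counted from the separated molecules, by 11.9 kcal/mol.

How much hangs on the soft vibrations? In the treatment of low modes after Grimme, the entropy of each vibration lies between that of a harmonic oscillator and that of a free rotor, the softer the vibration the closer to the rotor, while zero-point energy and enthalpy stay harmonic. That treatment yields a barrier that comes to 21.1 kcal/mol in free energy (low modes after Grimme, 1 atm) above the separated molecules at ωB97M-V/def2-TZVP//B3LYP-D3(BJ)/def2-SVP in the gas phase.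

The standard state is the next question. The harmonic treatment on the other standard state comes out as a barrier that comes to 17.9 kcal/mol in free energy (harmonic, 1 M) above the separated molecules at ωB97M-V/def2-TZVP//B3LYP-D3(BJ)/def2-SVP in the gas phase. The low modes after Grimme on that standard state come out as a barrier that comes to 19.2 kcal/mol in free energy (low modes after Grimme, 1 M) above the separated molecules at ωB97M-V/def2-TZVP//B3LYP-D3(BJ)/def2-SVP in the gas phase.

Where does the step lead? The step shows a -58.9 kcal/mol reaction energy in electronic energy between the minima at the two ends of the path at B3LYP-D3(BJ)/def2-SVP in the gas phase. It has a -65.5 kcal/mol reaction energy in electronic energy between the minima at the two ends of the path at ωB97M-V/def2-TZVP//B3LYP-D3(BJ)/def2-SVP in the gas phase.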